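The forecaster could see no number of the calculation: no length, no energy, no charge. It could see the two structures, the list of bonds that change, the level and the medium. The step is drawn as `C[C@@H:4]1[O:8][CH:9]=[N:3][CH2:5]1>>C[CH2:4]/[CH:5]=[N:3]\[CH:9]=[O:8]`.

What does the drawing hold? On the left stands a ring of five atoms: C4, O8, C9, N3 and C5. C4 carries the methyl group and is bonded to O8 and to C5. C9 carries one hydrogen and is double-bonded to N3. C5 is a methylene carbon, and H5 is one of its two hydrogens. On the right stands an open chain, with an ethyl group on C5, a double bond from C5 to N3, and C9 double-bonded to O8.

Which bonds change? C4-O8 breaks, so the ring opens. C5-H5 breaks and C4-H5 forms, which moves H5 from one carbon to its neighbour. C5-N3 rises to a double bond, N3-C9 drops to a single bond and C9-O8 rises to a double bond. The reacting atoms H5, C5, N3, C9, O8 and C4 make up a ring of six at the transition state.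

What should such a step cost? The forecaster thought the hard part would be the hydrogen. It reasoned that H5 would have to travel between two carbons bonded directly to each other. It expected an acute angle at the moving hydrogen, and it thought H5 would be poorly placed to be shared by both carbons. The forecaster judged that a shift of this sort, coupled to the cleavage of C4-O8, would be costly. From that the forecaster inferred a figure for the barrier.

What should the transition state look like? The forecaster expected H5 to stand roughly midway between C5 and C4. It guessed a length for each of the two bonds to H5, and it expected the two to be close to each other. It also expected C4-O8 to be stretched by then. The forecaster concluded that this combination would put the transition state in the centre of the path.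

How high is the top of the path? Unless something else is named, an energy here is an electronic energy at M06-2X/def2-TZVP on geometries from B3LYP-D3(BJ)/def2-SVP in the gas phase, and a barrier is counted from the minimum at the reactant end of the path. The calculation gives a barrier of 66.1 kcal/mol in electronic energy above the minimum at the reactant end of the path at M06-2X/def2-TZVP//B3LYP-D3(BJ)/def2-SVP in the gas phase. The blind forecast of 65.0 kcal/mol for the barrier in electronic energy above the minimum at the reactant end of the path at M06-2X/def2-TZVP//B3LYP-D3(BJ)/def2-SVP in the gas phase came out 1.1 kcal/mol too low, which counts as a hit.

And the far end of the path? The open chain is reached with a 7.5 kcal/mol reaction energy in electronic energy between the minima at the two ends of the path at M06-2X/def2-TZVP//B3LYP-D3(BJ)/def2-SVP in the gas phase.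

What kind of point is the top? The optimised structure has a single imaginary frequency of 927i cm-1, and the path runs in one stage.

Where does H5 stand there? Take the bond that H5 leaves. The ring has C5-H5 measuring 1.10 Å at the reactant end of the path. The transition state brings C5-H5 measuring 1.22 Å at the transition state. The forecast of 1.40 Å for C5-H5 came out 0.18 Å too long.

Now the bond that H5 goes to. The transition state has C4-H5 measuring 1.58 Å. The forecast of 1.35 Å for C4-H5 came out 0.23 Å too short. C5-H5 at the transition state, 1.22 Å, is shorter than C4-H5, 1.58 Å. The open chain has C4-H5 measuring 1.10 Å at the product end of the path.

Which bonds carry the motion across the top? C4-H5 makes up 82% of the stretching of the three forming and breaking bonds in the imaginary mode, C5-H5 makes up 16% of the stretching of the three forming and breaking bonds in the imaginary mode and C4-O8 makes up 2% of the stretching of the three forming and breaking bonds in the imaginary mode.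

What of the ring bond to oxygen? The ring has C4-O8 measuring 1.46 Å at the reactant end of the path, and the opening ring has C4-O8 measuring 2.47 Å at the transition state.

How do the bonds stand in electronic terms? The charges are IAO charges and the bond orders are of Wiberg's kind, in the IAO basis, at B3LYP-D3(BJ)/def2-SVP. For the bonds that form or break, the structure carries a bond order of 0.27 for C4-H5 at the transition state, a bond order of 0.62 for C5-H5 and a bond order of 0.20 for C4-O8. The bond order of C4-O8 at the transition state, 0.20, is smaller than that of C5-H5, 0.62. Along the backbone of the reacting atoms stand a bond order of 1.20 for C5-N3 at the transition state, a bond order of 1.37 for N3-C9 and a bond order of 1.58 for C9-O8.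

Where does the charge go on the way up? At oxygen the two points are O8 with a charge of -0.35 e at the reactant end of the path and O8 with a charge of -0.51 e at the transition state. The carbon that gives up the hydrogen has C5 with a charge of -0.15 e at the reactant end of the path and C5 with a charge of -0.04 e at the transition state. The carbon that receives it has C4 with a charge of 0.08 e at the reactant end of the path and C4 with a charge of 0.01 e at the transition state. The travelling atom itself appears as H5 with a charge of 0.14 e at the reactant end of the path and H5 with a charge of 0.21 e at the transition state.

What does this come to as progress? C4-H5 has covered 28% of the way to its product bond order, C5-H5 has covered 35% of the way to its product bond order, and C4-O8 has covered 79% of the way to its product bond order. At the transition state, C4-O8 is further along than C4-H5, and at the transition state, C5-H5 is less advanced than C4-O8. The three forming and breaking bonds have made 47% of their change in bond order on average at the transition state. As for the look of the transition state, the blind forecast that the transition state would be central holds: this is a central transition state.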